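As drawn, one reacting carbon sits in an aldehyde group, with its oxygen and its hydrogen on it and a methylene group next to it, and the other reacting carbon bears one hydrogen and a double bond to nitrogen: `[CH-:1]=[NH2+:2].CC(C[CH:9]=O)N(C)C>>CC(C[C:9](=O)[CH2:1][NH2:2])N(C)C`. A carbon-carbon bond forms, a carbon-hydrogen bond forms, a carbon-hydrogen bond breaks and a carbon-nitrogen double bond becomes a single bond: this step and the other members of its class, steps that start from two molecules, taken from a public data set and computed anew, share this pattern of bonds. The class takes in which changing bonds share an atom and leaves out all else in a structure; in size the members go up to 10 non-hydrogen atoms.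

The carbon-nitrogen molecule `[CH-:1]=[NH2+:2]` has two non-hydrogen atoms, C1 and N2. C1 carries a formal negative charge, and N2 carries a formal positive charge and two hydrogens. In the aldehyde `CC(C[CH:9]=O)N(C)C` the reacting carbon is C9 and its hydrogen is H9. Beyond the methylene group on C9 stands a carbon that bears a methyl group and a dimethylamino group. The nitrogen of that amine is a separate atom from N2 and carries no label in the reaction.

C9-H9 breaks, and H9 passes to C1, where C1-H9 forms. C1-C9 forms in the same step, and C1-N2 drops to a single bond. At the saddle point C1, C9 and H9 form a ring of three atoms, and N2 lies outside that ring. The product `CC(C[C:9](=O)[CH2:1][NH2:2])N(C)C` is an amino ketone with no formal charges. The new bond C1-C9 makes C9 a ketone carbon, C1 is now a methylene carbon that bears the former H9 and its original hydrogen, and N2 is the nitrogen of a primary amino group.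

In this class two molecules meet at the saddle point; its barriers here are measured from the separated molecules, at B3LYP-D3(BJ)/def2-SVP, on that level's own geometries and harmonic frequencies, each gas ideal at 1 atm, 298.15 K. The Gibbs free energy of activation is the electronic barrier plus the changes in zero-point energy and thermal enthalpy, plus the entropy term, which is minus the temperature times the change in entropy. This step's barrier is 7.2 kcal/mol in electronic energy and 17.1 kcal/mol in free energy: a correction of +9.9 kcal/mol. At the saddle point the two partners travel and tumble as one body; the free motion that is lost shows in the entropy term, +10.7 kcal/mol by itself. In the 38 steps counted for this class the median correction is +9.3 kcal/mol, four in five from +7.8 kcal/mol to +10.6 kcal/mol; this step's correction lies inside that range. A margin of 1.5 kcal/mol around the electronic barrier plus 9.3 kcal/mol took in at least four in five of these steps: keep it for a further step. Checked on this step itself: 16.5 kcal/mol from the rule, 17.1 kcal/mol from the calculation, a distance of 0.6 kcal/mol, inside the margin. This step's electronic barrier is better taken from ωB97M-V/def2-TZVP, which on the same geometries gives 16.1 kcal/mol.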